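Groups first, here is the molecule: `[c:9]1(cc(ccc1)Cl)-[c:5]1[n:2](-[c:1]2[cH:8]ccc[c:10]2[Br:7])[c:6](=[S:3])[nH]n1`. Around N2-C1, C10 bears a bromine, C8 bears a hydrogen, C5 bears an aryl ring and C6 bears a sulfur substituent. The ring holding N2 is a triazole, and its third nitrogen, the one beside C6, carries a hydrogen. The ring holding C1 is a benzene ring, with the bromine on one flank and a plain hydrogen on the other. The aryl ring on C5 joins through C9 and carries a chlorine on its far side.

The motion is a spin about N2-C1: the bromobenzene ring turns against the triazole, with every bond staying in place and the start and end drawn alike. What happens here is the passage of two linked aromatic rings through one plane. The drawing gives me the connections and nothing about the shape along the way, and I need numbers for that. The geometries and energies were obtained with OrbMol v2 (a neural network potential). My list of open questions: Which atom faces which in the passage? Do the two rings really reach one plane at the top, and how far from it do they rest at the ends? What is the tightest contact on each edge? Does the hinge bond stretch, and does the angle at C1 open? Was the other passage computed as well? How tall is the barrier, and do the two ends sit level? The potential aims to copy ωB97M-V with def2-TZVPD.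

Shape now, point by point. In the flat form C5 lines up with C8, and C6 with C10. At the top of the barrier the angle between the two ring planes comes to 9°; it is about 70° in the starting form and about 80° in the final form. At the top of the barrier the dihedral angle C5-N2-C1-C10 comes to 179°. Keep the labels straight here: C9 is the aryl carbon on C5, and H8 is the hydrogen on C8. On the edge where C5 faces C8, the closest contact at the top of the barrier is C9···H8 at 2.17 Å. Likewise, S3 is the sulfur on C6 and Br7 is the bromine on C10. Where C6 passes C10, the nearest approach is S3···Br7 at 3.18 Å. Next, the hinge itself. The angle N2-C1-C10 is 121° in the starting form, 130° at the top of the barrier and 121° in the final form. N2-C1 moves from 1.42 Å in the starting form to 1.45 Å at the top of the barrier and to 1.42 Å in the final form. The passage with C5 facing C10 was not computed. Energies last, for the passage I do have. Barriers count from the starting minimum, in gas-phase electronic energy. The path from the starting form climbs to a saddle point 37.0 kcal/mol above the start. The barrier rests on a single starting conformer. End minus start comes to 0.5 kcal/mol, and the two count as level.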